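The groups on the reacting atoms can be read off `[CH2:6]=[NH+:8][CH2-:3].C[C:7]#[C:1]c1ccc(C#N)cc1>>C[C:7]1=[C:1](c2ccc(C#N)cc2)[CH2:3][NH:8][CH2:6]1`. C7 carries a methyl group and C1 a para-cyanophenyl ring, and these two carbons are the ends of one triple bond. C6 and C3 carry hydrogens alone and flank N8, which bears a hydrogen and the formal positive charge, while C3 bears the formal negative charge. The new bonds C6-C7 and C3-C1 form, C6-N8 drops to a single bond, and the triple bond between C7 and C1 stays in the product as a double bond. A five-membered ring closes.

The step drawn here, read from left to right, is a 1,3-dipolar cycloaddition of an azomethine ylide to an alkyne.

The forecaster reasoned that an ylide with no stabilizing groups on its carbon ends should be among the most reactive of its class. The forecaster expected the methyl group on C7 to raise the barrier slightly by donating electron density. It expected the cyanophenyl ring on C1 to pull down the acceptor orbital of the triple bond. The forecaster concluded that the two effects should roughly offset. For the overall energy change, the forecaster reasoned that two new carbon-carbon sigma bonds would replace two pi bonds, and that the ylide would shed its charge separation. It thought the lost conjugation of the aryl ring with the triple bond would be a small penalty.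

The level is ωB97M-V/def2-TZVP//B3LYP-D3(BJ)/def2-SVP in the gas phase, the energies are given in electronic energy and a barrier is counted from the complex of the two partners, unless something else is named. The calculation gives a 4.6 kcal/mol barrier at ωB97M-V/def2-TZVP//B3LYP-D3(BJ)/def2-SVP in the gas phase, in electronic energy, above the complex of the two partners. The blind forecast of 11.0 kcal/mol for the barrier in electronic energy above the complex of the two partners at ωB97M-V/def2-TZVP//B3LYP-D3(BJ)/def2-SVP in the gas phase lies 6.4 kcal/mol over the calculated value.

The same saddle point carries a different number in each kind of energy. Zero-point energy brings a 5.4 kcal/mol barrier at ωB97M-V/def2-TZVP//B3LYP-D3(BJ)/def2-SVP in the gas phase, in electronic energy with zero-point energy, above the complex of the two partners. Enthalpy comes next, with a 4.2 kcal/mol barrier at ωB97M-V/def2-TZVP//B3LYP-D3(BJ)/def2-SVP in the gas phase, in enthalpy, above the complex of the two partners. The quantity that enters a rate expression takes in the thermal and entropy terms of the saddle point and of its starting structure. The harmonic treatment yields an 8.0 kcal/mol barrier at ωB97M-V/def2-TZVP//B3LYP-D3(BJ)/def2-SVP in the gas phase, in free energy (harmonic, 1 atm), above the complex of the two partners. The treatment of low modes yields a 7.1 kcal/mol barrier at ωB97M-V/def2-TZVP//B3LYP-D3(BJ)/def2-SVP in the gas phase, in free energy (low modes after Grimme, 1 atm), above the complex of the two partners. A change of standard state gives an 8.0 kcal/mol barrier at ωB97M-V/def2-TZVP//B3LYP-D3(BJ)/def2-SVP in the gas phase, in free energy (harmonic, 1 M), above the complex of the two partners. With the low modes treated in the same way, that standard state gives a 7.1 kcal/mol barrier at ωB97M-V/def2-TZVP//B3LYP-D3(BJ)/def2-SVP in the gas phase, in free energy (low modes after Grimme, 1 M), above the complex of the two partners.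

The choice of level is the next variable. Level after level on the same structures (the saddle point and the minima on both sides, from B3LYP-D3(BJ)/def2-SVP), the barrier in electronic energy above the complex of the two partners in the gas phase reads 3.0 kcal/mol at B3LYP-D3(BJ)/def2-SVP, 1.9 kcal/mol at B3LYP-D3(BJ)/6-31G(d), 4.1 kcal/mol at M06-2X/6-311+G(d,p), 2.9 kcal/mol at M06-2X/6-31G(d) and 4.6 kcal/mol at ωB97M-V/def2-TZVP. Three comparisons with the level of the geometries remain. In the first, set against B3LYP-D3(BJ)/def2-SVP, B3LYP-D3(BJ)/6-31G(d)//B3LYP-D3(BJ)/def2-SVP lowers the barrier, counted from the complex of the two partners, by 1.1 kcal/mol; both barriers are in electronic energy in the gas phase. In the second, set against B3LYP-D3(BJ)/def2-SVP, M06-2X/6-311+G(d,p)//B3LYP-D3(BJ)/def2-SVP raises the barrier, counted from the complex of the two partners, by 1.1 kcal/mol; both barriers are in electronic energy in the gas phase. In the third, set against B3LYP-D3(BJ)/def2-SVP, M06-2X/6-31G(d)//B3LYP-D3(BJ)/def2-SVP moves the barrier, counted from the complex of the two partners, by 0.1 kcal/mol: the two values count as about the same; both barriers are in electronic energy in the gas phase.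

Two continuum models for each of two solvents come last. With the first, the barrier, counted from the complex of the two partners, moves by 0.7 kcal/mol on the way from the gas phase into a conductor-like polarizable continuum model of acetonitrile, at B3LYP-D3(BJ)/def2-SVP, in electronic energy: the two values count as about the same. With the second, the barrier, counted from the complex of the two partners, moves by 0.3 kcal/mol on the way from the gas phase into the SMD (solvation model based on density) continuum model of acetonitrile, at B3LYP-D3(BJ)/def2-SVP, in electronic energy: the two values count as about the same. For the other solvent, the barrier, counted from the complex of the two partners, moves by 0.3 kcal/mol on the way from the gas phase into a conductor-like polarizable continuum model of toluene, at B3LYP-D3(BJ)/def2-SVP, in electronic energy: the two values count as about the same. With its second model, the barrier, counted from the complex of the two partners, moves by 0.1 kcal/mol on the way from the gas phase into the SMD (solvation model based on density) continuum model of toluene, at B3LYP-D3(BJ)/def2-SVP, in electronic energy: the two values count as about the same.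

Where does the step lead? The path ends with a reaction energy of -75.5 kcal/mol at B3LYP-D3(BJ)/def2-SVP in the gas phase, in electronic energy, between the minima at the two ends of the path. The step has a reaction energy of -82.3 kcal/mol at ωB97M-V/def2-TZVP//B3LYP-D3(BJ)/def2-SVP in the gas phase, in electronic energy, between the minima at the two ends of the path. The blind forecast of -66.0 kcal/mol for the reaction energy in electronic energy between the minima at the two ends of the path at ωB97M-V/def2-TZVP//B3LYP-D3(BJ)/def2-SVP in the gas phase lies 16.3 kcal/mol over the calculated value.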